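`C[Si](C)(C)[C:9]1=[C:3](Cl)[CH2:7][N:1]=[N:6][CH2:4]1>>C[Si](C)(C)[C:9]([C:3](Cl)=[CH2:7])=[CH2:4].[N:1]#[N:6]`

`CCO[C:9]1=[C:3](Cl)[CH2:7][N:1]=[N:6][CH2:4]1>>CCO[C:9]([C:3](Cl)=[CH2:7])=[CH2:4].[N:1]#[N:6]`

Each of the two reactions drawn here, read from left to right, is a retro-Diels-Alder loss of dinitrogen from a 3,6-dihydropyridazine to a diene.

One change between the two structures: the trimethylsilyl member has a trimethylsilyl group on C9, joined through silicon, and the ethoxy member has an ethoxy group on that same carbon, joined through oxygen. Everything else in the drawing is shared, so these notes cover both members at once.

Each reactant is a six-membered ring of four carbons and two adjacent nitrogens, with one carbon-carbon double bond and one nitrogen-nitrogen double bond. Going round the ring: C9, C3, C7, N1, N6, C4, and back to C9. C3 carries the chlorine. C7 and C4 are the methylene carbons, each bonded to a nitrogen.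

Two bonds break, C7-N1 and C4-N6, and the ring opens into two molecules. Of the bonds that stay, C7-C3 rises to a double bond, C9-C4 rises to a double bond, N6-N1 rises to a triple bond and C3-C9 drops to a single bond.

Placing the varied group: C9 is a carbon of the ring double bond. Neither breaking bond touches it, and it stands next to C4, an atom that loses a bond. The group's own bond to C9 stays intact.

Products: dinitrogen from N1 and N6, and a diene with the chain C7, C3, C9, C4, chlorine on C3 and the varied group on C9.

Which barrier is the lower is said only for gaps over 1.0 kcal/mol; the numbers compared are electronic energies in the gas phase; each structure is the one optimised at B3LYP-D3(BJ)/def2-SVP, whatever the level of its energy; the two barriers have one kind of zero: the reactant at its lowest located minimum.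

At B3LYP/def2-SVP one finds a barrier of 11.1 kcal/mol for the trimethylsilyl member and of 12.3 kcal/mol for the ethoxy member; the trimethylsilyl member's is the lower by 1.2 kcal/mol.

At B3LYP-D3(BJ)/def2-SVP the calculation gives 10.8 kcal/mol for the trimethylsilyl member and 11.8 kcal/mol for the ethoxy member: 1.0 kcal/mol apart, and so too close to call.

From B3LYP/def2-SVP to B3LYP-D3(BJ)/def2-SVP the trimethylsilyl member's barrier moves by -0.3 kcal/mol and the ethoxy member's by -0.5 kcal/mol; with its sign, as the ethoxy member's barrier less the trimethylsilyl member's, the gap reads +1.2 kcal/mol and then +1.0 kcal/mol: a move of 0.2 kcal/mol.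

With 315 pairs of 253 reactions of this class counted, a barrier's move has a median size of 0.4 kcal/mol, a gap's move one of 0.3 kcal/mol, and eight of ten gaps move by no more than 0.8 kcal/mol; the order that is called at B3LYP/def2-SVP, in 159 pairs, stands at B3LYP-D3(BJ)/def2-SVP in 128, is turned round in 1 and is too close to call in 30; the count holds this pair too.

As for a further pair of this class, the estimate of the gap at B3LYP-D3(BJ)/def2-SVP is the gap at B3LYP/def2-SVP, to within 0.8 kcal/mol in eight cases of ten; a barrier by itself moves by 0.4 kcal/mol in the median, more than a gap (0.3 kcal/mol) but less than twice as far; what is counted is how the change of level carries through a pair, not the error of either level.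

With 0.2 kcal/mol, the move of this pair's gap lies within the 0.8 kcal/mol that eight of ten keep; and the order that is called at B3LYP/def2-SVP cannot be called at B3LYP-D3(BJ)/def2-SVP.

How often such an estimate holds was counted on some computed cases of the class; for further cases it may hold less often.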